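Which bonds change in `CC(=O)O[C@H]1C[C@H:2]2[N:3]=[N:1][C@@H:5]1[CH:4]=[N:9]2>>CC(=O)O[C@H]1C[CH:2]=[N:9][CH:4]=[CH:5]1.[N:1]#[N:3]`, and how high is the barrier of this step?

Two bonds have to break, C5-N1 and N3-C2, and no bond forms between atoms that were apart. The reactant is a bicyclic compound with C2 and C5 as its bridgeheads. Three bridges of two atoms each join them: N3 and N1, linked by a double bond; N9 and C4, also linked by a double bond; and a methylene carbon on C2 with the carbon bearing the acetate ester group on C5. Breaking C5-N1 and N3-C2 takes out the nitrogen bridge whole, so N1 and N3 leave as dinitrogen, `[N:1]#[N:3]`, and N1-N3 rises to a triple bond. What stays behind is a ring of six atoms, `CC(=O)O[C@@H]1[CH:5]=[CH:4][N:9]=[CH:2]C1`: C2, N9, C4, C5, the ester-bearing carbon and the methylene carbon. In that ring C5-C4 rises to a double bond, C2-N9 rises to a double bond and N9-C4 drops to a single bond. The ring of C2, N3, N1, C5, C4 and N9 counts six atoms as drawn, and all six of its bonds change in this step, while no bond outside it changes. No hydrogen moves: C2, C4 and C5 each carry one hydrogen on both sides of the arrow. C2 and C5 start with four neighbours and end with three, and the ester-bearing carbon keeps its four.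

No structure was relaxed in a solvent: each number there rests on single points at the gas-phase geometries and is set against the gas phase; energies are electronic, at B3LYP-D3(BJ)/def2-SVP, the barrier counted from the minimum at the reactant end of the path; 0.5 kcal/mol or less counts as about the same.

For this step, the calculation gives a barrier of 6.9 kcal/mol in the gas phase.

The two ends of the path are the structures drawn above: the bicyclic reactant on one side, the six-membered ring and dinitrogen on the other.

In acetonitrile the conductor-like model raises the barrier by 1.6 kcal/mol and SMD raises it by 2.2 kcal/mol.

In toluene the conductor-like model raises the barrier by 0.9 kcal/mol and SMD raises it by 1.0 kcal/mol.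

In the conductor-like model the barrier comes out 0.7 kcal/mol higher in acetonitrile than in toluene.

The ester group stands on the carbon next to C5, outside the list of bonds that change.

Charges are IAO charges.

The labelled atoms are the bridgehead carbons C2 and C5, the bridge nitrogens N1 and N3, and the bridge atoms C4 and N9; at them C5-N1 and N3-C2 break, N1-N3 rises to a triple bond, C5-C4 and C2-N9 rise to double bonds, and N9-C4 drops to a single bond.

The labelled atoms bear about as much charge, whatever its sign, at the transition state as at the reactant end of the path.

Take 100 steps computed alike whose labelled atoms bear about as much charge, signs aside, at the transition state: acetonitrile in the conductor-like model lowers the barrier in 51 of them, leaves it about the same in 33 and raises it in 16; this step is among the 16 with the higher barrier; in SMD acetonitrile raises this step's barrier.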